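The reaction as drawn is `C=[C:7](/[CH:2]=[CH:5]\C)[NH2:3]>>C=[C:7]1[CH-:2][C@@H:5](C)[NH2+:3]1`. In this step a carbon-nitrogen bond forms and a carbon-carbon double bond becomes a single bond; the steps of its class, steps that start from one molecule, taken from a public data set and computed anew, all share this pattern of bonds between the same elements. In the steps of one class the same bonds change and the same ones share an atom; the members have at most 10 non-hydrogen atoms.

N3-C5 is the bond that has to be made, and no bond has to be broken outright: C2-C5 drops to a single bond. The reactant is an open-chain diene with five carbons in its chain. C7 carries a methylene end and the amino group, whose nitrogen is N3, and a single bond joins C7 to C2. The other double bond, C2-C5, has one hydrogen on each of its atoms, and C5 bears a methyl group as well. That double bond is drawn Z, with C7 and the methyl group on the same side. N3 has two hydrogens, and C7 is its one bonding partner among the heavy atoms. The product holds a new four-membered ring of N3, C5, C2 and C7. In that ring N3 bears two hydrogens and a formal positive charge, C2 bears one hydrogen and a formal negative charge, and C5 is a stereocentre with a hydrogen and the methyl group. C7 bears an exocyclic double bond to the methylene carbon.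

In this class one molecule passes through the saddle point; level, geometries and harmonic frequencies: B3LYP-D3(BJ)/def2-SVP, gas phase; both barriers count from the minimum at the reactant end of the path. No vibration is ever at rest; what all of them keep at absolute zero is the zero-point energy, and its change enters the barrier. In electronic energy the barrier is 70.3 kcal/mol, with zero-point energy 68.2 kcal/mol: this step's correction comes to -2.1 kcal/mol. -2.0 kcal/mol is the median correction over 77 of the class's steps, and -2.7 kcal/mol to -1.3 kcal/mol holds four in five of them; the step told here lies inside that range. Taking 2.0 kcal/mol off the electronic barrier of each of these steps gave the one with zero-point energy to within 0.7 kcal/mol in at least four cases in five: the margin to keep. On this step the rule predicts 68.3 kcal/mol, the calculation finds 68.2 kcal/mol, 0.1 kcal/mol away, inside the margin.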